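Study note on `CC(=O)O/[CH:1]=[CH:4]/[CH:7]=[CH2:8].C1CC1[CH:6]=[S:2]>>CC(=O)O[C@H:1]1[CH:4]=[CH:7][CH2:8][C@H:6](C2CC2)[S:2]1`: the bonds to make are C8-C6 and C1-S2, and the drawing has no single bond to break.

As drawn, from left to right, this step is a hetero-Diels-Alder reaction of a diene with a thiocarbonyl compound.

Left side, two molecules. The diene is an acetoxy-substituted butadiene, a chain of four carbons with its double bonds at C4-C1 and C8-C7. The C4-C1 double bond is drawn E. C1 carries the acetoxy group through its ester oxygen, and C8 is a bare methylene end. The partner is a thioaldehyde with its double bond at C6-S2. On C6 sits a cyclopropyl group, and C6 keeps one hydrogen.

Right side, one molecule: a dihydrothiopyran, meaning a six-membered ring of five carbons and one sulfur. The new bonds pair S2 with the acetoxy-bearing end of the diene and C6 with the methylene end. What goes is double-bond character: C6-S2 drops to a single bond, and so do C4-C1 and C8-C7. C7-C4 rises to a double bond, the only one in the new ring. C1 now has the ester oxygen and S2 on the same carbon, and C8 is a ring methylene. C1 and C6 are both stereocentres in the product as drawn.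

Throughout this class two molecules become one; a reaction energy here is the product side's energy less the reactant side's, taken between the separate, relaxed molecules of the two sides; geometries, harmonic frequencies and energies are all computed at B3LYP-D3(BJ)/def2-SVP in the gas phase; free energies are for ideal gases at 298.15 K, each species at 1 atm; the entropy term of a correction is minus that temperature times the change of entropy, so a loss of entropy gives it a plus sign.

For this step the calculation gives a reaction energy of -36.3 kcal/mol in electronic energy and of -18.3 kcal/mol in free energy: its correction is +18.0 kcal/mol.

Two molecules end as one, so free motion has turned into vibration: the entropy term alone comes to +14.8 kcal/mol; the rest of the correction, +3.2 kcal/mol, is zero-point energy and thermal enthalpy.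

Class aside, over 30,148 computed steps in which two molecules become one, none larger than 28 non-hydrogen atoms, the corrections centre on a median of +18.1 kcal/mol, with four in five between +16.0 kcal/mol and +19.8 kcal/mol; a step of an unknown class can go by the rule by the count of molecules: add 18.1 kcal/mol to its electronic reaction energy, with a margin of 2.1 kcal/mol. That count is mostly of cycloadditions, though, and a whole class of any kind can lie outside its margin, often at about 15 kcal/mol.

The 160 steps counted for this class have their median correction at +17.9 kcal/mol, and four in five of the corrections lie between +16.9 kcal/mol and +18.9 kcal/mol; the step told here stands inside that range.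

The class's rule gives a further step's reaction energy in free energy as its electronic reaction energy plus 17.9 kcal/mol, and its margin is 1.0 kcal/mol (that range's widest reach from the median: at least four in five of the counted corrections are inside that margin); it is the correction's spread that the margin measures: how accurate the reaction energy is at this level is another matter.

For this step the count of molecules alone leads to -18.2 kcal/mol, the calculation to -18.3 kcal/mol: a gap of 0.1 kcal/mol, inside the count's margin of 2.1 kcal/mol.

Worked with the class's median, -36.3 kcal/mol plus 17.9 kcal/mol comes to -18.4 kcal/mol, which lies 0.1 kcal/mol from the computed -18.3 kcal/mol, inside the class's margin of 1.0 kcal/mol; of the two rules neither lands nearer.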